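`CN(C)[C@@H]1C[C@H:3]2[N:2]=[N:8][C@:4]1(C)[N:6]=[N:9]2`

I start with what is drawn. C4 carries a methyl group, and its ring neighbour carries the dimethylamino group. C3 carries a hydrogen, and its ring neighbour is a methylene. C3 and C4 are the bridgeheads of a cage. Three bridges join them: N2-N8, N6-N9 and a saturated two-carbon bridge. Both nitrogen bridges hold a double bond.

Here is the step: `CN(C)[C@@H]1C[C@H:3]2[N:2]=[N:8][C@:4]1(C)[N:6]=[N:9]2>>CN(C)[C@@H]1C[CH:3]=[N:2][N:8]=[C:4]1C.[N:9]#[N:6]`. The step drawn here, read from left to right, is a retro-Diels-Alder loss of dinitrogen from the bicyclic adduct of an azine and an alkene.

Now I read the changes. C4-N6 breaks. N9-C3 breaks. N6-N9 rises to a triple bond and leaves as dinitrogen. C4-N8 rises to a double bond. C3-N2 rises to a double bond. N2-N8 drops to a single bond. The saturated bridge keeps its bonds. What remains is a ring of six atoms.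

How high is the climb? The forecaster reasoned that the two unsaturated bridges would leave the cage well prepared for the break. It expected the new conjugated pair of double bonds at C3 and C4 to help. It also expected the departure of dinitrogen to help. It expected the methyl group on C4 to stabilize the developing double bond slightly. It expected the dimethylamino group to do little beyond mild inductive tuning.

And the overall energy? The forecaster reasoned that the tightening to a triple bond would outweigh the two lost carbon-nitrogen single bonds. It expected the two new double bonds to add to that. It expected a strongly downhill step.

Now I need numbers. What follows is electronic energy at ωB97M-V/def2-TZVP on geometries from B3LYP-D3(BJ)/def2-SVP in the gas phase wherever nothing else is named, with each barrier counted from the reactant at its lowest located minimum.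

The first answer is the bare climb. The calculation finds a barrier in electronic energy above the reactant at its lowest located minimum at ωB97M-V/def2-TZVP//B3LYP-D3(BJ)/def2-SVP in the gas phase that comes to 13.9 kcal/mol. On that height, the blind forecast of 23.0 kcal/mol for the barrier in electronic energy above the reactant at its lowest located minimum at ωB97M-V/def2-TZVP//B3LYP-D3(BJ)/def2-SVP in the gas phase came out 9.1 kcal/mol too high.

Next I fold in zero-point energy. That leaves me at a barrier in electronic energy with zero-point energy above the reactant at its lowest located minimum at ωB97M-V/def2-TZVP//B3LYP-D3(BJ)/def2-SVP in the gas phase that comes to 12.0 kcal/mol. I take the next kind of energy. Now I stand at a barrier in enthalpy above the reactant at its lowest located minimum at ωB97M-V/def2-TZVP//B3LYP-D3(BJ)/def2-SVP in the gas phase that comes to 12.2 kcal/mol. Then I move to free energy with plain harmonic modes. My figure becomes a barrier in free energy (harmonic, 1 atm) above the reactant at its lowest located minimum at ωB97M-V/def2-TZVP//B3LYP-D3(BJ)/def2-SVP in the gas phase that comes to 11.6 kcal/mol. Next I treat the low modes after Grimme. Here I write down a barrier in free energy (low modes after Grimme, 1 atm) above the reactant at its lowest located minimum at ωB97M-V/def2-TZVP//B3LYP-D3(BJ)/def2-SVP in the gas phase that comes to 11.6 kcal/mol.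

One choice remains. The standard state says at which reference concentration a dissolved species has its free energy quoted, and that reference is unit molarity. I go back to harmonic modes on that reference. I record a barrier in free energy (harmonic, 1 M) above the reactant at its lowest located minimum at ωB97M-V/def2-TZVP//B3LYP-D3(BJ)/def2-SVP in the gas phase that comes to 11.6 kcal/mol. Then I restore the Grimme treatment. I settle on a barrier in free energy (low modes after Grimme, 1 M) above the reactant at its lowest located minimum at ωB97M-V/def2-TZVP//B3LYP-D3(BJ)/def2-SVP in the gas phase that comes to 11.6 kcal/mol.

Now I follow the step to where it leads. The path ends with a reaction energy in electronic energy between the minima at the two ends of the path at ωB97M-V/def2-TZVP//B3LYP-D3(BJ)/def2-SVP in the gas phase that comes to -36.7 kcal/mol. For comparison I set down a reaction energy in electronic energy between the minima at the two ends of the path at B3LYP-D3(BJ)/def2-SVP in the gas phase that comes to -33.7 kcal/mol. Then I pull the products apart. That gives a reaction energy in electronic energy between the separate, relaxed molecules of the two sides at ωB97M-V/def2-TZVP//B3LYP-D3(BJ)/def2-SVP in the gas phase that comes to -35.7 kcal/mol. The blind forecast of -50.0 kcal/mol for the reaction energy in electronic energy between the separate, relaxed molecules of the two sides at ωB97M-V/def2-TZVP//B3LYP-D3(BJ)/def2-SVP in the gas phase came out 14.3 kcal/mol too low.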